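Start at the reactant end of the path, where every bond still stands as drawn on the left of this scheme: `Brc1ccc([C:1]([CH2:6][CH2:3][CH:4]=[CH2:8])=[CH2:5])cc1>>Brc1ccc([C:1](=[CH2:6])[CH2:5][CH2:8][CH:4]=[CH2:3])cc1`. Read the left side atom by atom. A benzene ring with a bromine opposite the chain carries C1. C1 is double-bonded to the methylene carbon C5 and single-bonded to C6, C6 is joined to C3, C3 to C4, and C4 is double-bonded to the end methylene carbon C8. Walk from C5 through C1, C6, C3 and C4 to C8 and you have counted six carbons, with a double bond at each end of the run. Now the right side. C1 still carries the ring, but it is double-bonded to C6 and single-bonded to C5; C5 is joined to C8, C8 to C4, and C4 is double-bonded to C3. Comparing the two drawings gives the work of this step: C8-C5 forms and C3-C6 breaks. C1-C5 drops to a single bond, as does C8-C4, while C6-C1 rises to a double bond and so does C4-C3. The ring and its bromine take no part in any of these changes as drawn.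

The step drawn here, read from left to right, is a Cope rearrangement. The molecules on the two sides of this step are the same, though atoms have changed places: the step is degenerate.

From here on, energies are given in electronic energy at B3LYP-D3(BJ)/def2-SVP in the gas phase and a barrier is counted from the minimum at the reactant end of the path, unless something else is named. The bond orders are of Wiberg's kind, in the IAO basis.

Where on the way does the transition state lie? The transition state comes at 49% of the stretch of the path in which the bonds change. At the transition state the reacting atoms C5, C1, C6, C3, C4 and C8 form a ring of six atoms, in the chair shape, laid out roughly as in the chair form of cyclohexane. The bonds to watch are C8-C5 and C3-C6: 49% into the stretch of the path in which the bonds change, the electronic energy at B3LYP-D3(BJ)/def2-SVP in the gas phase stands at 29.9 kcal/mol above the minimum at the reactant end of the path; C8-C5 is 1.80 Å long (bond order 0.67), C3-C6 is 1.78 Å long (0.69).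

How high is that pass? The climb comes out as a barrier of 29.9 kcal/mol at B3LYP-D3(BJ)/def2-SVP in the gas phase, in electronic energy, above the minimum at the reactant end of the path. Beside it stands a barrier of 36.5 kcal/mol at ωB97M-V/def2-TZVP//B3LYP-D3(BJ)/def2-SVP in the gas phase, in electronic energy, above the minimum at the reactant end of the path.

How far have the two bonds got by then, taken as a pair? The two forming and breaking bonds have made 49% of their change in bond order at the transition state, on average: by that measure (under 40% early, over 60% late) it is central; where it lies on the way, in per cent of the stretch, is another measure.

Do C8-C5 and C3-C6 change together, or one after the other? Along the path C8-C5 changes before C3-C6. C8-C5 reaches half of its change at 40% of the stretch of the path in which the bonds change, and C3-C6 reaches half of its change at 60% of that stretch. The path runs in one stage.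

Back to C3-C6 and C8-C5: 98% into the stretch of the path in which the bonds change, the electronic energy at B3LYP-D3(BJ)/def2-SVP in the gas phase stands at 10.6 kcal/mol above the minimum at the reactant end of the path; C8-C5 is 1.58 Å long (bond order 0.95), C3-C6 is 2.59 Å long (0.06). From the point at 98% of that stretch the energy has 10.6 kcal/mol yet to fall to the minimum at the product end of the path. The calculation gives a reaction energy of 0.0 kcal/mol at B3LYP-D3(BJ)/def2-SVP in the gas phase, in electronic energy, between the minima at the two ends of the path.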